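Which bonds are new on the product side of this step, which are gone, and what sits at the reacting atoms?

The reactant `FC(F)(F)c1ccc(/[CH:6]=[CH:9]/[CH2:2][N:7]=[N+:5]=[N-:3])cc1` has an aryl ring on C6 and an azide group on C2, with C9 between them, and the product is `FC(F)(F)c1ccc([C@@H:6]([N:3]=[N+:5]=[N-:7])[CH:9]=[CH2:2])cc1`. The step drawn here, read from left to right, is a [3,3]-sigmatropic shift of an allylic azide (Winstein rearrangement).

In the reactant, C6 and C9 share a double bond, drawn trans, and each carries one hydrogen. C2 is a methylene carbon bonded to C9 and N7. The aryl ring is a benzene ring with a trifluoromethyl group para to C6. The azide group is a chain of three nitrogens, N7, N5 and N3, attached to carbon through N7, with a formal positive charge on N5 and a formal negative charge on N3.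

The product is an isomer of the reactant and also an allylic azide. Its C6 is a stereocentre bearing the aryl ring, one hydrogen, C9 and N3. C9 and C2 form a terminal vinyl group, with one hydrogen on C9 and two on C2. The azide chain is attached to carbon through N3, and its formal negative charge stands on N7.

The new bond on the product side is N3-C6, which joins the azide end that is free in the reactant to the carbon bearing the aryl ring. The bond that is gone is N7-C2, so C2 has no nitrogen partner in the product. C2-C9 rises to a double bond, and C9-C6 drops to a single bond.

Reaction energies are differences between the reactant and the product, each at its lowest located minimum; all energies are electronic energies in the gas phase; the geometries come from B3LYP-D3(BJ)/def2-SVP and stay the same at both levels. At M06-2X/def2-TZVP this step's reaction energy is 3.1 kcal/mol; at ωB97M-V/def2-TZVP it is 2.3 kcal/mol; the shift is -0.8 kcal/mol. Within the class, over 108 counted steps, the shift has its median at -0.7 kcal/mol; -1.0 kcal/mol to -0.1 kcal/mol holds eight of ten; this step is among those counted and lies inside that span. For a further step of this class, its reaction energy at M06-2X/def2-TZVP less 0.7 kcal/mol stands for the one at ωB97M-V/def2-TZVP, usually to within 0.6 kcal/mol (how far that span reaches from its median); the margin is on the shift between the two levels alone, not on how accurate either level is. This step by the rule: 3.1 kcal/mol less 0.7 kcal/mol comes to 2.4 kcal/mol; at ωB97M-V/def2-TZVP the calculation gives 2.3 kcal/mol; the two values lie 0.1 kcal/mol apart, inside the margin.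

How often such an estimate holds was counted on some computed cases of the class; for further cases it may hold less often.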